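Groups at the reacting atoms, read off the drawing: `[CH:1]#[N+:5][NH-:6].O=C1C=CC(=O)N1C[CH:2]=[CH2:4]>>O=C1C=CC(=O)N1C[C@@H:2]1[CH:1]=[N:5][NH:6][CH2:4]1`. As drawn, from left to right, this step is a 1,3-dipolar cycloaddition of a nitrile imine to an alkene.

The nitrile imine here is the bare parent, `[CH:1]#[N+:5][NH-:6]`: C1 carries one hydrogen, N5 in the middle carries the formal plus charge, and N6 carries one hydrogen and the formal minus charge. Those two hydrogens are its only substituents. The partner, `[CH2:4]=[CH:2]CN1C(=O)C=CC1=O`, holds two carbon-carbon double bonds, and one of them reacts: the allyl double bond, C2-C4. C4 is a terminal methylene with two hydrogens. C2 carries one hydrogen and a methylene link, and that link runs to the nitrogen of a maleimide ring, a five-membered imide with a carbonyl group on each side of that nitrogen. The imide nitrogen stands one carbon away from C2 and two carbons away from C4. The ring double bond of the maleimide takes no part and is drawn unchanged in the product.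

Two bonds form: C1-C2, between the carbon end of the nitrile imine and the substituted alkene carbon, and N6-C4, between the nitrogen end and the terminal methylene. C1-N5 is drawn triple in the reactant and double in the product. C2-C4 drops to a single bond. At the saddle point the reacting atoms form a ring of five atoms.

The product holds a new five-membered ring of three carbons and two nitrogens, and the formal charges are gone: C1 keeps its hydrogen and N6 keeps its hydrogen, C4 is now a ring methylene, and C2 is a stereocentre bearing the methylene link to the imide.

Gas phase, electronic energies, barriers from the separated molecules; the geometries come from B3LYP-D3(BJ)/def2-SVP. +3.0 kcal/mol: by so much this step's barrier moves from B3LYP-D3(BJ)/def2-SVP, 2.6 kcal/mol, to B3LYP-D3(BJ)/def2-TZVP, 5.6 kcal/mol. That move has a median of +2.6 kcal/mol in its class (173 steps computed alike) and runs from +2.1 kcal/mol to +3.9 kcal/mol in eight of ten: this step lies inside that span. Add the class's median to a barrier at B3LYP-D3(BJ)/def2-SVP: in eight of ten or more of these steps the sum lay within 1.3 kcal/mol of the barrier at B3LYP-D3(BJ)/def2-TZVP; on a next step of the class allow for as much. This step's own sum, 5.2 kcal/mol, misses its barrier at B3LYP-D3(BJ)/def2-TZVP by 0.4 kcal/mol: within the allowance.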